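`C[S:7]C.Fc1c(F)c(F)c([C:3](=[O:9])[O:5][OH:1])c(F)c1F`

Two methyl groups sit on S7 in `C[S:7]C`. In `Fc1c(F)c(F)c([C:3](=[O:9])[O:5][OH:1])c(F)c1F`, a pentafluorophenyl ring sits on C3, which carries O9 as a double bond and O5 as a single bond, and O5 leads on to O1 and H1. The whole step is drawn as `C[S:7]C.Fc1c(F)c(F)c([C:3](=[O:9])[O:5][OH:1])c(F)c1F>>C[S:7](C)=[O:1].Fc1c(F)c(F)c([C:3]([OH:9])=[O:5])c(F)c1F`. As drawn, from left to right, this step is an oxidation of a sulfide or thiophene at sulfur by a peracid.

Which bonds have to change? S7-O1 forms and H1-O9 forms, while O1-H1 and O1-O5 break. O5-C3 gains double-bond character, and C3-O9 drops to a single bond. O1 ends on S7 in `C[S:7](C)=[O:1]`, and H1 ends on O9 in `O=C(O)c1c(F)c(F)c(F)c(F)c1F`.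

What could be expected from these structures alone? The forecaster reasoned that dimethyl sulfide would be a soft nucleophile and approach the peroxide oxygen readily. The forecaster argued that the five fluorine atoms would make the peracid a more aggressive oxidant. It expected both features to push the barrier down. For the energy of the whole step, the forecaster reasoned that a weak oxygen-oxygen bond would give way to a very strong sulfur-oxygen bond. It expected this to be among the more strongly downhill oxygen transfers.

How high is the saddle point? Unless something else is named, an energy here is an electronic energy at ωB97M-V/def2-TZVP on geometries from B3LYP-D3(BJ)/def2-SVP in the gas phase, and a barrier is counted from the separated molecules. The calculation arrives at a barrier of 10.2 kcal/mol in electronic energy above the separated molecules at ωB97M-V/def2-TZVP//B3LYP-D3(BJ)/def2-SVP in the gas phase. As for this height, the blind forecast of 10.0 kcal/mol for the barrier in electronic energy above the separated molecules at ωB97M-V/def2-TZVP//B3LYP-D3(BJ)/def2-SVP in the gas phase came out 0.2 kcal/mol too low, which counts as a hit.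

Does that height depend on the kind of energy? Zero-point energy brings a barrier of 10.1 kcal/mol in electronic energy with zero-point energy above the separated molecules at ωB97M-V/def2-TZVP//B3LYP-D3(BJ)/def2-SVP in the gas phase. The enthalpy of activation is the difference in heat content between the saddle point and the reactants, with zero-point and thermal energy included. Its value is a barrier of 10.2 kcal/mol in enthalpy above the separated molecules at ωB97M-V/def2-TZVP//B3LYP-D3(BJ)/def2-SVP in the gas phase. Free energy comes next, with a barrier of 19.9 kcal/mol in free energy (harmonic, 1 atm) above the separated molecules at ωB97M-V/def2-TZVP//B3LYP-D3(BJ)/def2-SVP in the gas phase. The Grimme treatment of the low modes gives a barrier of 21.8 kcal/mol in free energy (low modes after Grimme, 1 atm) above the separated molecules at ωB97M-V/def2-TZVP//B3LYP-D3(BJ)/def2-SVP in the gas phase. The other standard state brings a barrier of 18.0 kcal/mol in free energy (harmonic, 1 M) above the separated molecules at ωB97M-V/def2-TZVP//B3LYP-D3(BJ)/def2-SVP in the gas phase. With the Grimme treatment, that standard state gives a barrier of 19.9 kcal/mol in free energy (low modes after Grimme, 1 M) above the separated molecules at ωB97M-V/def2-TZVP//B3LYP-D3(BJ)/def2-SVP in the gas phase.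

From where is the climb counted? The calculation also has a barrier of 16.8 kcal/mol in electronic energy above the complex of the two partners at ωB97M-V/def2-TZVP//B3LYP-D3(BJ)/def2-SVP in the gas phase. The same starting point yields a barrier of 17.0 kcal/mol in free energy (harmonic, 1 M) above the complex of the two partners at ωB97M-V/def2-TZVP//B3LYP-D3(BJ)/def2-SVP in the gas phase.

Where does the step lead? The step ends with a reaction energy in electronic energy between the separate, relaxed molecules of the two sides at ωB97M-V/def2-TZVP//B3LYP-D3(BJ)/def2-SVP in the gas phase that comes to -45.9 kcal/mol. The blind forecast of -62.0 kcal/mol for the reaction energy in electronic energy between the separate, relaxed molecules of the two sides at ωB97M-V/def2-TZVP//B3LYP-D3(BJ)/def2-SVP in the gas phase came out 16.1 kcal/mol too low. The path closes with a reaction energy in electronic energy between the minima at the two ends of the path at ωB97M-V/def2-TZVP//B3LYP-D3(BJ)/def2-SVP in the gas phase that comes to -56.8 kcal/mol. The geometry level gives a reaction energy in electronic energy between the minima at the two ends of the path at B3LYP-D3(BJ)/def2-SVP in the gas phase that comes to -46.0 kcal/mol.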